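Imagine you are the forecaster. You are handed the structures and the bonds that change, and you get the level, the medium and the question. What you lack is any number from the calculation. Here is the step as drawn: `C[BH-:8](C)[O+:1]=[C:3](C)CC(F)F>>C[B:8](C)[O:1][C@@H:3](C)CC(F)F`. As drawn, from left to right, this step is a hydride shift from boron to carbon in the Lewis adduct of a borane and a carbonyl compound.

Read the drawing with me. What is joined to what? O1 links B8 to C3, and the link from O1 to C3 is drawn double. The drawing gives O1 a formal plus charge and B8 a formal minus charge. B8 carries two methyl groups and H8. C3 carries a methyl group and a two-carbon chain that ends in two fluorines. Now compare the two sides. H8-C3 forms, B8-H8 breaks and C3-O1 drops to a single bond. On the right both formal charges are gone.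

What would you make of that? The forecaster reasoned that collapsing this charge-separated pair into a neutral product should make the step strongly downhill. It thought the two methyl groups on B8 would ease the departure of H8. It reasoned that the fluorines would make C3 more electrophilic and would lower the barrier slightly. It expected the cyclic path to carry some cost at the transition state. The forecaster concluded that the driving force and the preorganised geometry should keep the barrier in check.

And where should the saddle point lie? The forecaster inferred that the transition state should be early because the step would be so strongly downhill. It expected B8-H8 to be stretched only moderately at that point, and it expected H8-C3 to be still long.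

Now to the calculation. Before any energy, one convention: what follows is electronic energy at ωB97M-V/def2-TZVP on geometries from B3LYP-D3(BJ)/def2-SVP in the gas phase wherever nothing else is named, with each barrier counted from the reactant at its lowest located minimum. How much does the step release? It comes out with a reaction energy of -43.7 kcal/mol in electronic energy between the separate, relaxed molecules of the two sides at ωB97M-V/def2-TZVP//B3LYP-D3(BJ)/def2-SVP in the gas phase. What does a surrounding medium do to the climb? Going from the gas phase to the SMD (solvation model based on density) continuum model of toluene at B3LYP-D3(BJ)/def2-SVP, in electronic energy, raises the barrier, counted from the reactant at its lowest located minimum, by 1.4 kcal/mol. Going from the gas phase to the SMD (solvation model based on density) continuum model of acetonitrile at B3LYP-D3(BJ)/def2-SVP, in electronic energy, raises the barrier, counted from the reactant at its lowest located minimum, by 2.8 kcal/mol.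

And how high is the climb itself, with nothing around the molecule? The barrier in electronic energy above the reactant at its lowest located minimum in the gas phase, always with the saddle point and the minima on both sides as optimised at B3LYP-D3(BJ)/def2-SVP, comes to 12.8 kcal/mol at B3LYP-D3(BJ)/def2-SVP, 12.6 kcal/mol at M06-2X/6-31G(d), 11.5 kcal/mol at PBE0-D3(BJ)/def2-SVP, 13.0 kcal/mol at ωB97X-D/def2-SVP and 11.7 kcal/mol at ωB97M-V/def2-TZVP. The blind forecast of 11.0 kcal/mol for the barrier in electronic energy above the reactant at its lowest located minimum at ωB97M-V/def2-TZVP//B3LYP-D3(BJ)/def2-SVP in the gas phase came out 0.7 kcal/mol too low, which counts as a hit.

Turn now to the saddle point, and begin with the overall shape: the path runs in one stage. What about the bond that H8 leaves? The computed structures show a B8-H8 distance of 1.23 Å at the reactant end of the path and a B8-H8 distance of 1.26 Å at the transition state. The forecast of 1.33 Å for B8-H8 came out 0.07 Å too long, which counts as a hit. Over at C3, you find an H8-C3 distance of 1.10 Å at the product end of the path and an H8-C3 distance of 1.94 Å at the transition state. The forecast of 1.50 Å for H8-C3 came out 0.44 Å too short.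

Lengths are one measure, and the electrons give you another. Bond orders are Wiberg bond orders in the IAO basis and charges are IAO charges, at B3LYP-D3(BJ)/def2-SVP. Follow the migrating atom and its old partner. The calculation places -0.08 e on H8 at the reactant end of the path and -0.03 e on H8 at the transition state. For boron the pair of values is 0.08 e on B8 at the reactant end of the path and 0.15 e on B8 at the transition state.

Now take the bonds at the saddle point. You read an H8-C3 bond order of 0.10 and a B8-H8 bond order of 0.80. Beside them stand a C3-O1 bond order of 1.45 and a B8-O1 bond order of 0.46.

How far along is each of the two bonds on the move? H8-C3 has made 10% of its change in bond order, and B8-H8 has made 15% of its change in bond order. The two forming and breaking bonds have made 13% of their change in bond order on average. The blind forecast that the transition state would be early holds: the saddle point is early.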